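You asked: when this nitrile oxide meets this alkene, which alkene carbon ends up bonded to the oxygen, and what does the calculation have to say about it?

Let us begin with the two molecules as drawn. One molecule is `CC[C:4]#[N+:5][O-:8]`. Its C4 carries an ethyl group and is triple-bonded to N5, and N5 carries O8, with a formal positive charge on N5 and a formal negative charge on O8. The other molecule is `CS(=O)(=O)/[CH:6]=[CH:2]/C`. It has a trans double bond between C6 and C2. C6 carries the methylsulfonyl group, C2 carries a methyl group, and each of these two carbons also has one hydrogen.

Two new bonds must form, one from C4 and one from O8, and the alkene offers two carbons to receive them. There are therefore two ways to pair the atoms. One path is `CC[C:4]#[N+:5][O-:8].CS(=O)(=O)/[CH:6]=[CH:2]/C>>CC[C:4]1=[N:5][O:8][C@@H:6](S(C)(=O)=O)[C@@H:2]1C`: here C4-C2 forms and O8-C6 forms, which gives the methylsulfonyl-bearing carbon at oxygen. The other path is `CC[C:4]#[N+:5][O-:8].CS(=O)(=O)/[CH:6]=[CH:2]/C>>CC[C:4]1=[N:5][O:8][C@@H:2](C)[C@@H:6]1S(C)(=O)=O`: here C4-C6 forms and O8-C2 forms, which gives the methylsulfonyl-bearing carbon at carbon. On either path C2-C6 drops to a single bond. Each drawn product holds a five-membered ring with a carbon-nitrogen double bond in it.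

Before any numbers, see what the structures alone might suggest. One would expect the methylsulfonyl group to drain electron density from C6 and to leave the larger empty-orbital lobe on C2. The forecaster reasoned that O8 would be the nucleophilic end of the dipole and that C4 would be its electrophilic end. It reasoned that O8 should therefore pair with C2 and C4 with C6. The forecaster argued that the opposite pairing would be mismatched in both charge and orbital terms. The forecaster expected that the path with the methylsulfonyl-bearing carbon at carbon would have the lower barrier. The forecaster guessed a size for the gap as well.

What follows is electronic energy at ωB97M-V/def2-TZVP on geometries from B3LYP-D3(BJ)/def2-SVP in the gas phase, with each barrier counted from the separated molecules, wherever nothing else is named. As to the two barriers, the blind forecast that the methylsulfonyl-bearing carbon at carbon path would have the lower barrier holds: the barrier in electronic energy above the separated molecules at ωB97M-V/def2-TZVP//B3LYP-D3(BJ)/def2-SVP in the gas phase on the methylsulfonyl-bearing carbon at oxygen path, 12.0 kcal/mol, is higher than that on the methylsulfonyl-bearing carbon at carbon path, 8.0 kcal/mol. The blind forecast of 2.5 kcal/mol for the gap by which the methylsulfonyl-bearing carbon at carbon path would lie below the other, both barriers taken in electronic energy above the separated molecules at ωB97M-V/def2-TZVP//B3LYP-D3(BJ)/def2-SVP in the gas phase, came out 1.5 kcal/mol too small, which counts as a hit.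

Now let us go to the transition state of each path, where the reacting atoms form a ring of five atoms. We need a way to follow the bonds and the atoms there. The charges are IAO charges and the bond orders are of Wiberg's kind, in the IAO basis, at B3LYP-D3(BJ)/def2-SVP. Start with the bonds being made. C4-C2 has covered 35% of the way to its product bond order at the transition state of the methylsulfonyl-bearing carbon at oxygen path, while O8-C6 has covered 23% of the way to its product bond order. Turning to the other path, C4-C6 has covered 30% of the way to its product bond order at the transition state of the methylsulfonyl-bearing carbon at carbon path, and O8-C2 has covered 31% of the way to its product bond order. At the transition state of the methylsulfonyl-bearing carbon at carbon path, O8-C2 and C4-C6 are about equally far along. The transition state is early in both paths.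

Now put the two paths side by side. The methylsulfonyl-bearing carbon at carbon path is favoured over the methylsulfonyl-bearing carbon at oxygen path, of the paths computed, and the barrier in electronic energy above the separated molecules at ωB97M-V/def2-TZVP//B3LYP-D3(BJ)/def2-SVP in the gas phase of the methylsulfonyl-bearing carbon at carbon path lies 4.0 kcal/mol below that of the methylsulfonyl-bearing carbon at oxygen path.

What can we say about the two transition states themselves? Take the atoms of the dipole, one at a time. The charge on C4 at the transition state of the methylsulfonyl-bearing carbon at oxygen path, 0.06 e, and that at the transition state of the methylsulfonyl-bearing carbon at carbon path, 0.06 e, are about the same. The charge on O8 at the transition state of the methylsulfonyl-bearing carbon at carbon path, -0.31 e, is more positive than that at the transition state of the methylsulfonyl-bearing carbon at oxygen path, -0.34 e. Then look at the alkene carbons. One path has -0.36 e on C6 at the transition state of the methylsulfonyl-bearing carbon at oxygen path beside -0.12 e on C2. The other path shows -0.44 e on C6 at the transition state of the methylsulfonyl-bearing carbon at carbon path beside -0.05 e on C2.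

And what about the products at the end of each path? The reaction energy in electronic energy between the separate, relaxed molecules of the two sides at ωB97M-V/def2-TZVP//B3LYP-D3(BJ)/def2-SVP in the gas phase on the methylsulfonyl-bearing carbon at carbon path, -51.5 kcal/mol, is lower than that on the methylsulfonyl-bearing carbon at oxygen path, -49.6 kcal/mol. Last comes a second pair of barriers to set beside the pair you have read: the barrier in electronic energy above the separated molecules at B3LYP-D3(BJ)/def2-SVP in the gas phase on the methylsulfonyl-bearing carbon at oxygen path, 5.8 kcal/mol, is higher than that on the methylsulfonyl-bearing carbon at carbon path, 0.8 kcal/mol.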